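The forecaster could see the structures and the bonds that change, and it could see no energy and no length of any kind. The drawing is this: `CC(=O)[CH:1]=[N+:5]=[N-:6].COC(OC)/[CH:9]=[CH:8]/C>>COC(OC)[C@@H:9]1[C@@H:1](C(C)=O)[N:5]=[N:6][C@H:8]1C`. The step drawn here, read from left to right, is a 1,3-dipolar cycloaddition of a diazo compound to an alkene. Partner A is `CC(=O)[CH:1]=[N+:5]=[N-:6]`, which bears C1, N5 and N6, and partner B is `C/[CH:8]=[CH:9]/C(OC)OC`, which bears C8 and C9.

What can be read from that drawing alone? C1 carries an acetyl group and a hydrogen, and it stands at one end of the chain of three atoms C1, N5 and N6. C8 carries a methyl group. C9 carries a carbon with two methoxy groups. Two bonds form, C1-C9 and N6-C8, while C1-N5 and C9-C8 each drop to a single bond. The ring drawn in the product has five atoms: C1, N5, N6, C8 and C9.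

Everything beyond this has to be reasoned, and reasoning from a drawing deserves some suspicion, so it is worth setting out step by step. The forecaster reasoned, mistakenly, that the acetyl group made C1 the electrophilic end of partner A, and that N6 was its nucleophilic end; in a diazo compound the nucleophilic end is the carbon. It judged that neither substituent on partner B was a strong donor. The forecaster thought that the methyl group on C8 pushed electron density toward C9, so, on its mistaken picture of partner A, C9 should be the natural match for C1. It concluded that the electronic matching was only moderate. The forecaster reasoned that this moderate matching and the substituted reacting carbons should raise the barrier. It argued that C1 was the reactive end, so C1-C9 should be the shorter of the two forming bonds at the saddle point. The forecaster reasoned that the step would release enough energy to put the saddle point early on the path.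

Each of these claims can be tested, but something has to be settled beforehand: does one saddle point join the two ends at all? Along the path the bonds change in one stage, and the transition state has a single imaginary frequency of 453i cm-1. Its reacting atoms form a ring of five atoms.

How long is the carbon-carbon contact in that structure? The optimised geometry has C1-C9 measuring 2.22 Å at the transition state. The forecast of 2.15 Å for C1-C9 is 0.07 Å shorter than the calculated value and counts as a hit.

The contact on the nitrogen side needs the same test. Here the geometry has N6-C8 measuring 2.21 Å. The forecast of 2.45 Å for N6-C8 is 0.24 Å longer than the calculated value. For scale, the path ends with C1-C9 measuring 1.53 Å at the product end of the path and N6-C8 measuring 1.48 Å.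

Lengths alone are a poor measure of how far a bond has come, and a second measure needs defining: the charges are IAO charges and the bond orders are of Wiberg's kind, in the IAO basis, at B3LYP-D3(BJ)/def2-SVP. The saddle point carries C1-C9 with a bond order of 0.35 at the transition state and N6-C8 with a bond order of 0.33. Among the bonds already in place, it has C1-N5 with a bond order of 1.23, C9-C8 with a bond order of 1.52 and N5-N6 with a bond order of 2.25. What do the forming bonds amount to as a share of their whole change? C1-C9 has covered 35% of the way to its product bond order, and N6-C8 has covered 34% of the way to its product bond order. At the transition state, C1-C9 and N6-C8 are about equally far along, with a synchronicity of 0.99 at the transition state. On average the two forming bonds stand at 35% of their change in bond order at the transition state.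

Where, then, does the saddle point lie on the path? The blind forecast that the transition state would be early holds: the saddle point is early.

That leaves the energy, and an energy means nothing until its terms are named: unless the sentence names something else, read every energy as electronic energy at ωB97M-V/def2-TZVP on geometries from B3LYP-D3(BJ)/def2-SVP in the gas phase and every barrier as measured from the complex of the two partners. Which pairing of frontier orbitals has the narrower gap? The gap from the HOMO of partner A to the LUMO of partner B at B3LYP-D3(BJ)/def2-SVP, 7.0 eV, is larger than the gap from the HOMO of partner B to the LUMO of partner A at B3LYP-D3(BJ)/def2-SVP, 4.7 eV.

What is spent on reshaping each partner, and what comes back once they interact? The 24.4 kcal/mol of electronic energy to distort partner A, the 10.3 kcal/mol of electronic energy to distort partner B and the electronic interaction energy of -22.3 kcal/mol between them add up to the barrier of 12.4 kcal/mol in electronic energy above the separated molecules at B3LYP-D3(BJ)/def2-SVP in the gas phase.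

What does the whole step release between its two ends? The path has a reaction energy that comes to -31.0 kcal/mol between the minima at the two ends of the path, in electronic energy at ωB97M-V/def2-TZVP//B3LYP-D3(BJ)/def2-SVP in the gas phase.

One question remains, the height of the climb from the complex. The calculation arrives at a 24.9 kcal/mol barrier above the complex of the two partners, in electronic energy at ωB97M-V/def2-TZVP//B3LYP-D3(BJ)/def2-SVP in the gas phase. The blind forecast of 17.0 kcal/mol for the barrier in electronic energy above the complex of the two partners at ωB97M-V/def2-TZVP//B3LYP-D3(BJ)/def2-SVP in the gas phase lies 7.9 kcal/mol under the calculated value.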